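What happens, bond by bond, when the two molecules of `Br[c:6]1[cH:2][cH:1]o[cH:8]1.C[C:3](c1ncco1)=[S:9]>>C[C@@:3]1(c2ncco2)[C@@H:8]2O[C@@H:1]([CH:2]=[C:6]2Br)[S:9]1` join?

Six atoms make up the ring in which the bonds change: C8, C6, C2 and C1 of the furan, with C3 and S9 of the thioketone. As drawn, from left to right, this step is a hetero-Diels-Alder reaction of a diene with a thiocarbonyl compound.

On the left stand two molecules. One is a furan with bromine on C6; C8 and C1 are the two carbons bonded to the ring oxygen, and each bears a hydrogen. The other has C3 doubly bonded to S9, and C3 also bears a methyl group and an oxazole ring, attached through the oxazole carbon that lies between nitrogen and oxygen. On the right stands one bicyclic molecule. C8-C3 forms and C1-S9 forms, giving two new bonds between the molecules, and no bond breaks outright. C3-S9 drops to a single bond, C8-C6 drops to a single bond, C2-C1 drops to a single bond, and C6-C2 rises to a double bond. The bromine now stands on a carbon of that double bond. The furan oxygen bridges C8 and C1 of the new ring, and C3, C8 and C1 are drawn as stereocentres.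

In this class two molecules become one; energies, geometries and harmonic frequencies alike come from B3LYP-D3(BJ)/def2-SVP, gas phase; both reaction energies are taken between the separate, relaxed molecules of the two sides, the reactant side's energy being taken off the product side's; the free energies refer to 298.15 K and to ideal gases at 1 atm each; by the entropy term is meant minus the temperature times the step's change of entropy: plus where entropy falls, minus where it rises. The electronic reaction energy of this step, -7.2 kcal/mol, becomes 9.8 kcal/mol in free energy: the correction amounts to +17.0 kcal/mol. The entropy term, taken alone, is +15.1 kcal/mol: joining two molecules into one turns translation and rotation into vibration; zero-point energy and thermal enthalpy make up the other +1.9 kcal/mol of the correction. Over 30,148 computed steps of every class in which two molecules become one (up to 28 non-hydrogen atoms), the median correction is +18.1 kcal/mol, four in five from +16.0 kcal/mol to +19.8 kcal/mol; for a step whose class is not counted, that gives the rule by the count of molecules: electronic reaction energy plus 18.1 kcal/mol, margin 2.1 kcal/mol. That count is mostly of cycloadditions, though, and a whole class of any kind can lie outside its margin, often at about 15 kcal/mol. The 160 steps counted for this class have their median correction at +17.9 kcal/mol, and four in five of the corrections lie between +16.9 kcal/mol and +18.9 kcal/mol; this step lies inside that range. The class's rule gives a further step's reaction energy in free energy as its electronic reaction energy plus 17.9 kcal/mol, and its margin is 1.0 kcal/mol, the greatest distance from the median inside that range; at least four in five of the counted steps lie within it; what the margin covers is the correction's spread, not the error of a reaction energy. The rule by the count of molecules, worked on this step, gives 10.9 kcal/mol where the calculation has 9.8 kcal/mol: 1.1 kcal/mol apart, inside that rule's margin of 2.1 kcal/mol. The class's rule on this step: -7.2 kcal/mol plus 17.9 kcal/mol gives 10.7 kcal/mol, which lies 0.9 kcal/mol from the computed 9.8 kcal/mol, inside the class's margin of 1.0 kcal/mol; here the class's rule comes nearer.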